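`O(C(c1cc([c:7]c(c1OC(c1c(cc2cc(oc(=O)c2c1O)C)O)=O)OC[CH:1]=[CH2:5])OC)=O)C`

Two bonds carry this step, C1-C7 and C5-C1, and here they are as drawn: `O(C(c1cc([c:7]c(c1OC(c1c(cc2cc(oc(=O)c2c1O)C)O)=O)OC[CH:1]=[CH2:5])OC)=O)C>>c12c(cc(oc1=O)C)cc(c(C(Oc1c(C(OC)=O)cc([c:7]3[C@H:1]([CH2:5])COc13)OC)=O)c2O)O`. C1-C7 forms, and as drawn no bond breaks. C5-C1 becomes a single bond. C7 is the ring carbon that carries neither hydrogen nor substituent, the radical centre of the reactant. One neighbour of C7 bears a methoxy group. The other neighbour bears the oxygen of the allyl group, and that oxygen is joined through a methylene group to C1. C5 is the terminal carbon of the double bond. Going round from C7 through that neighbour, the oxygen and the methylene group arrives at C1, so a ring closes. C5 lies outside that ring in the product, as a methylene carbon with the unpaired electron. The change drawn is a closure of a five-membered ring by an aryl radical onto an allyl group. How close are C1 and C7 in the transition structure, and how much has the double bond stretched there? The computation gives C1-C7 measuring 2.34 Å at the transition state and C5-C1 measuring 1.34 Å in the transition structure. Beside that stands C5-C1 measuring 1.32 Å at the path's start. The optimised product has C1-C7 measuring 1.52 Å at the path's end and C5-C1 measuring 1.48 Å at the path's product end. What does the closure cost? For the energies, barriers count from the minimum at the start of the path, as gas-phase free energy (low modes after Grimme, 1 atm and 298 K). A neural network potential named OrbMol v2 gave energies and structures. This ring closure has a barrier that comes to 2.2 kcal/mol. And where does the step finish? The calculation assigns it a reaction energy that comes to -34.4 kcal/mol between the minima at either end. The barrier rests on one starting conformer. The potential approximates ωB97M-V in def2-TZVPD.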